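`C[C:3]1=[C:9](F)[CH2:6][N:4]=[N:7][CH2:8]1>>C[C:3]([C:9](F)=[CH2:6])=[CH2:8].[N:4]#[N:7]`

`C[C:3]1=[C:9](c2ccc(C#N)cc2)[CH2:6][N:4]=[N:7][CH2:8]1>>C[C:3]([C:9](c1ccc(C#N)cc1)=[CH2:6])=[CH2:8].[N:4]#[N:7]`

One class holds both reactions shown: taken from left to right as drawn, either one is a retro-Diels-Alder loss of dinitrogen from a 3,6-dihydropyridazine to a diene.

The two reactions differ at one position: C9 carries a fluorine atom in the fluoro member and a 4-cyanophenyl group in the 4-cyanophenyl member. On the left-hand side of each stands one molecule, a six-membered ring with two adjacent nitrogen atoms. The ring runs C3, C9, C6, N4, N7, C8 and closes back to C3; C3-C9 and N4-N7 are its double bonds, and C6 and C8 are methylene carbons. On the right-hand side of each stand two molecules: an open-chain diene and dinitrogen. Two bonds break, C6-N4 and C8-N7, so the ring is gone on the right-hand side and N4 and N7 make up the dinitrogen. C6-C9 and C3-C8 each rise to a double bond, C3-C9 drops to a single bond, and N4-N7 rises to a triple bond. In the diene, C6 and C8 are the methylene ends of the chain C6, C9, C3, C8. The changed group sits on C9 on both sides, an atom whose bonds change, and C9 is the neighbour of C6, whose bond to N4 breaks. C8, whose bond to N7 breaks, lies two bonds from C9, through C3. In the 4-cyanophenyl member a ring carbon is the atom bound to C9, and the cyano group stands on the ring position opposite that carbon.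

For both members the reaction energy is taken between the separate, relaxed molecules of the two sides, right-hand side less left-hand side; which member has the lower, that is the more negative, reaction energy is said only for differences above 1.0 kcal/mol; the reaction energies compared come from the single level B3LYP-D3(BJ)/def2-SVP, for the gas phase; the structures of reactants and products were optimised once, at B3LYP-D3(BJ)/def2-SVP, and their harmonic frequencies come from that level too; the conditions behind a free energy are an ideal gas at 1 atm for each molecule, and 298.15 K; both reactions split one molecule into two; the entropy gained with the new free motion enters only the free energy, with a minus sign. The fluoro member's reaction energy in electronic energy amounts to -33.4 kcal/mol, the 4-cyanophenyl member's to -29.0 kcal/mol; the difference comes to 4.4 kcal/mol, and the lower value belongs to the fluoro member. For the reaction energy in free energy the calculation returns -47.5 kcal/mol for the fluoro member and -43.6 kcal/mol for the 4-cyanophenyl member: a difference of 3.9 kcal/mol, and the fluoro member lies lower. The 4-cyanophenyl member's reaction energy less the fluoro member's equals the energy of an exchange on paper, in which the 4-cyanophenyl member's reaction runs forwards and the fluoro member's backwards. From electronic energy to free energy, -14.1 kcal/mol is the shift of the fluoro member's reaction energy and -14.6 kcal/mol that of the 4-cyanophenyl member's; that takes the difference from +4.4 kcal/mol to +3.9 kcal/mol: a change of 0.5 kcal/mol. In this class, where 315 pairs of 253 reactions are counted, 0.4 kcal/mol is the median size of a difference's change, 14.8 kcal/mol that of a reaction energy's shift; in eight pairs out of ten the change is 0.8 kcal/mol or less; ranking is possible in electronic energy for 240 pairs: in free energy the ranking comes out the same in 216, opposite in none, too close to call in 24; that count includes this pair. On a further pair from this class, take the difference as it stands in electronic energy and use that value in free energy: eight pairs out of ten stay within 0.8 kcal/mol; the lower member stays the lower in 216 of 240 pairs that can be ranked; single reaction energies are shifted at least twice as much, 14.8 kcal/mol against 0.4 kcal/mol in the median; the 0.8 kcal/mol reflects how the differences scatter, not how accurate the harmonic treatment is. In this pair the difference changes by 0.5 kcal/mol, within the rule's 0.8 kcal/mol; and the fluoro member keeps the lower reaction energy from electronic energy to free energy.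

How often such an estimate holds was counted on some computed cases of the class; for further cases it may hold less often.

With the geometries unchanged, a better level, ωB97M-V/def2-TZVP, gives electronic reaction energies of -38.9 kcal/mol for the fluoro member and -34.9 kcal/mol for the 4-cyanophenyl member.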